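What does "the barrier" mean for this step, and how high is it?

Begin with the drawing: `C/[CH:7]=[CH:4]/[CH2:9][B:5](C)C>>C[C@H:7]([CH:4]=[CH2:9])[B:5](C)C`. Boron B5 carries two methyl groups and sits on the methylene carbon C9. C9 is joined to C4, C4 is double-bonded to C7, and C7 carries a methyl group. The bond B5-C7 forms and B5-C9 breaks, while C9-C4 rises to a double bond and C4-C7 drops to a single bond. As drawn, from left to right, this step is a 1,3-borotropic shift of an allylboron compound.

From the structures alone, what height would a forecaster give the barrier? The forecaster reasoned that an empty p orbital on a boron with two methyl groups would interact freely with the alkene. The forecaster pictured a transition state like a pi-complex of boron with the allyl unit. The forecaster expected the bridging geometry and the partial loss of the old boron-carbon bond to set the barrier. It thought the vacant orbital should make the move of boron easier than the same move of a carbon group.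

For the energy of the step, the forecaster judged that trading the disubstituted internal alkene for a terminal one would cost energy. It mistakenly expected boron's arrival on a more substituted carbon to pay back part of that cost, when in fact boron generally prefers the less substituted carbon. The forecaster concluded that the product would lie above the reactant.

Now we need a convention for the count. What follows is electronic energy at ωB97M-V/def2-TZVP on geometries from B3LYP-D3(BJ)/def2-SVP in the gas phase wherever nothing else is named, with each barrier counted from the reactant at its lowest located minimum.

The calculation gives this step a barrier of 12.8 kcal/mol in electronic energy above the reactant at its lowest located minimum at ωB97M-V/def2-TZVP//B3LYP-D3(BJ)/def2-SVP in the gas phase. As to the height of the climb, the blind forecast of 15.0 kcal/mol for the barrier in electronic energy above the reactant at its lowest located minimum at ωB97M-V/def2-TZVP//B3LYP-D3(BJ)/def2-SVP in the gas phase lies 2.2 kcal/mol over the calculated value.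

Where does the count begin? That barrier starts from the reactant at its lowest located minimum, and the path has a starting point of its own. Counting from the other starting point yields a barrier of 12.8 kcal/mol in electronic energy above the minimum at the reactant end of the path at ωB97M-V/def2-TZVP//B3LYP-D3(BJ)/def2-SVP in the gas phase.

Next, keep the geometries and change the level. The barrier in electronic energy above the reactant at its lowest located minimum in the gas phase, always with the saddle point and the minima on both sides as optimised at B3LYP-D3(BJ)/def2-SVP, comes to 15.3 kcal/mol at B3LYP-D3(BJ)/def2-SVP, 10.2 kcal/mol at M06-2X/6-31G(d), 14.2 kcal/mol at ωB97X-D/6-311+G(d,p), 13.9 kcal/mol at ωB97X-D/def2-TZVP and 12.8 kcal/mol at ωB97M-V/def2-TZVP. Each of these can also be read as a shift against the level of the geometries. In electronic energy in the gas phase, the change from B3LYP-D3(BJ)/def2-SVP to M06-2X/6-31G(d)//B3LYP-D3(BJ)/def2-SVP lowers the barrier, counted from the reactant at its lowest located minimum, by 5.1 kcal/mol. In the same way, in electronic energy in the gas phase, the change from B3LYP-D3(BJ)/def2-SVP to ωB97X-D/6-311+G(d,p)//B3LYP-D3(BJ)/def2-SVP lowers the barrier, counted from the reactant at its lowest located minimum, by 1.1 kcal/mol. Likewise, in electronic energy in the gas phase, the change from B3LYP-D3(BJ)/def2-SVP to ωB97X-D/def2-TZVP//B3LYP-D3(BJ)/def2-SVP lowers the barrier, counted from the reactant at its lowest located minimum, by 1.4 kcal/mol.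

Last comes where the step leads. The path ends with a reaction energy of 3.0 kcal/mol in electronic energy between the minima at the two ends of the path at ωB97M-V/def2-TZVP//B3LYP-D3(BJ)/def2-SVP in the gas phase. The geometry's own level has a reaction energy of 3.6 kcal/mol in electronic energy between the minima at the two ends of the path at B3LYP-D3(BJ)/def2-SVP in the gas phase. The calculation also holds a reaction energy of 3.0 kcal/mol in electronic energy between the separate, relaxed molecules of the two sides at ωB97M-V/def2-TZVP//B3LYP-D3(BJ)/def2-SVP in the gas phase. The blind forecast of 2.5 kcal/mol for the reaction energy in electronic energy between the separate, relaxed molecules of the two sides at ωB97M-V/def2-TZVP//B3LYP-D3(BJ)/def2-SVP in the gas phase lies 0.5 kcal/mol under the calculated value and counts as a hit.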